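Read from the drawing, the groups on and next to the reacting atoms are those of `C/[N+:2]([CH2-:1])=[CH:6]/[C:3](C)=[O:4].c1cncc([C:5]#[CH:7])c1>>C[N:2]1[CH2:1][C:5](c2cccnc2)=[CH:7][C@H:6]1[C:3](C)=[O:4]`. As drawn, from left to right, this step is a 1,3-dipolar cycloaddition of an azomethine ylide to an alkyne. The ylide is an open chain of three atoms, C1, N2 and C6. C1 is a methylene end with a formal negative charge. N2 bears a methyl group and a formal positive charge, and it is doubly bonded to C6. C6 carries one hydrogen and an acetyl group, whose carbonyl carbon is C3 and whose oxygen is O4. The alkyne is a pyridine ring with an ethynyl group: the ring is six-membered with one nitrogen, and one ring carbon lies between that nitrogen and the carbon that bears the ethynyl group. In the ethynyl group, C5 is the inner carbon, bonded to the pyridine ring, and C7 is the terminal carbon, with one hydrogen. The product is one neutral molecule with a five-membered ring containing one nitrogen. Two bonds form: C6-C7 and C1-C5. The methylene end C1 is joined to the carbon bearing the pyridine ring, and C6, with its acetyl group, to the carbon bearing hydrogen. No pair of atoms bonded on the left stands unbonded on the right; what is lost lies in the multiple bonds. C7-C5 is a triple bond on the left and a double bond on the right. N2 has three single bonds on the right, to its methyl carbon, to C1 and to C6, and the formal charges of the ylide are absent. C6 is a stereocentre in the product, bonded to N2, C7, C3 and one hydrogen, and it is drawn as one configuration. By reaction energy is meant the difference between the separate, relaxed molecules of the two sides; both levels are run on one set of geometries, from B3LYP-D3(BJ)/def2-SVP; all energies are electronic energies in the gas phase. From B3LYP/def2-SVP to B3LYP-D3(BJ)/def2-SVP this step's reaction energy goes from -60.7 kcal/mol to -68.8 kcal/mol; the shift is -8.1 kcal/mol. Over 482 counted steps of this class, the shift has its median at -7.4 kcal/mol; -9.2 kcal/mol to -6.0 kcal/mol holds eight of ten; among those counted, this step lies inside that span. For a further step in this class, the reaction energy at B3LYP-D3(BJ)/def2-SVP is estimated as the one at B3LYP/def2-SVP less 7.4 kcal/mol; 1.8 kcal/mol is the margin (how far that span reaches from its median); what the margin covers is the shift's spread among the counted steps, not the error of either level. Worked on this step, -60.7 kcal/mol less 7.4 kcal/mol makes -68.1 kcal/mol, against -68.8 kcal/mol at B3LYP-D3(BJ)/def2-SVP, 0.7 kcal/mol away, inside the margin.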